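What sits on the reacting atoms can be read off the reaction as drawn: `C[CH:7]=[N+:5]=[N-:4].C[C:8]1=[C:9](C)C(=O)OC1=O>>C[C@H:7]1[N:5]=[N:4][C@:9]2(C)C(=O)OC(=O)[C@:8]12C`. C7 is the carbon end of the diazo group and carries one methyl group and one hydrogen. N5 stands in the middle of that group with a formal plus charge, and N4 stands at its end with a formal minus charge. C8 and C9 are joined by a double bond. Each of them carries one methyl group and one carbonyl carbon, and those two carbonyl carbons are linked through the ring oxygen, so C8 and C9 lie in an anhydride ring of five atoms. Neither C8 nor C9 bears a hydrogen.

Which bonds must change to reach the product? The drawn product links C7 to C8 and N4 to C9, so C7-C8 and N4-C9 are new bonds. C7-N5 drops to a single bond, and C8-C9 drops to a single bond. N5-N4 is drawn double on both sides, and the formal charges of the diazo group are gone from the product. No bond is lost outright in the drawing.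

What does the product look like? C7, N5, N4, C9 and C8 make up a new ring of five atoms. That ring shares C8-C9 with the anhydride ring, which keeps its five atoms. C7, C8 and C9 are stereocentres in the product, and each of the three keeps its methyl group.

Which atoms take part at the saddle point? There the reacting atoms form a ring of five atoms: C7, C8, C9, N4 and N5. Both C7-C8 and N4-C9 form in the same step, C7 meeting C8 at one end of the diazo group and N4 meeting C9 at the other.

How high is the barrier of this step? Each number in a solvent rests on single points at the gas-phase geometries, in electronic energy at B3LYP-D3(BJ)/def2-SVP, and is set against the gas phase; the barrier is counted from the complex of the two partners; up to 0.5 kcal/mol counts as about the same. The calculation finds a barrier of 15.4 kcal/mol in the gas phase.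

In the conductor-like model acetonitrile lowers the barrier by 3.2 kcal/mol and toluene lowers it by 1.6 kcal/mol. In SMD acetonitrile lowers the barrier by 2.9 kcal/mol and toluene lowers it by 1.1 kcal/mol. For each solvent the two continuum models, the conductor-like one and SMD, give barriers within 0.5 kcal/mol of each other.

The charges are IAO charges. The labelled atoms are C7, N5 and N4 of the diazo group and C8 and C9 of the anhydride ring; at them C7-C8 and N4-C9 form, C7-N5 and C8-C9 drop to single bonds, and N5-N4 is drawn double on both sides. The labelled atoms bear 0.26 e less charge, whatever its sign, at the transition state than at the reactant end of the path. In every 100 steps computed alike whose labelled atoms bear over 0.10 e less charge, signs aside, at the transition state, acetonitrile in the conductor-like model lowers the barrier in 30, raises it in 35 and leaves it about the same in 35: this step belongs to the 30 with the lower barrier; in SMD acetonitrile lowers this step's barrier.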